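At the saddle point of `C[S@:6]([CH2:8][C:3](C(F)F)=[CH2:5])=[O:7]>>C[S:6][O:7][CH2:5][C:3](C(F)F)=[CH2:8]` the reacting atoms form a ring of five atoms: S6, C8, C3, C5 and O7. In the reactant, S6 carries a methyl group, O7 and C8, while C3 carries the difluoromethyl group and stands between C8 and the methylene end C5. The drawn product shows what must change: the C5-O7 bond forms and the C8-S6 bond breaks. C3-C8 rises to a double bond, C5-C3 drops to a single bond, and S6-O7 drops to a single bond. The step drawn here, read from left to right, is a [2,3]-sigmatropic rearrangement of an allylic sulfoxide or selenoxide (the Mislow-Evans type).

Where do the structures come from? The saddle point and the minima on both sides were optimised at B3LYP-D3(BJ)/def2-SVP in the gas phase, and every other level here is a single point on those structures. Three questions are open for each level: how high is the barrier, how far does it stand from the barrier at the geometry's own level, and what is the reaction energy?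

What does the geometry's own level say? For all that comes, unless something else is named, an energy here is an electronic energy at B3LYP-D3(BJ)/def2-SVP in the gas phase and a barrier is counted from the reactant at its lowest located minimum. The calculation gives the step a barrier that comes to 14.6 kcal/mol in electronic energy above the reactant at its lowest located minimum at B3LYP-D3(BJ)/def2-SVP in the gas phase. Between its two ends stands a reaction energy that comes to -7.7 kcal/mol in electronic energy between the reactant and the product, each at its lowest located minimum at B3LYP-D3(BJ)/def2-SVP in the gas phase.

What does B3LYP/6-31G(d) make of the saddle point and the minima? This step now has a barrier that comes to 16.1 kcal/mol in electronic energy above the reactant at its lowest located minimum at B3LYP/6-31G(d)//B3LYP-D3(BJ)/def2-SVP in the gas phase. From B3LYP-D3(BJ)/def2-SVP to B3LYP/6-31G(d)//B3LYP-D3(BJ)/def2-SVP the barrier, counted from the reactant at its lowest located minimum, rises by 1.5 kcal/mol; both barriers are in electronic energy in the gas phase. The two ends are separated by a reaction energy that comes to -6.8 kcal/mol in electronic energy between the reactant and the product, each at its lowest located minimum at B3LYP/6-31G(d)//B3LYP-D3(BJ)/def2-SVP in the gas phase.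

What does PBE0-D3(BJ)/def2-SVP, which keeps the basis set of the geometry, make of the same structures? The saddle point receives a barrier that comes to 17.7 kcal/mol in electronic energy above the reactant at its lowest located minimum at PBE0-D3(BJ)/def2-SVP//B3LYP-D3(BJ)/def2-SVP in the gas phase. From B3LYP-D3(BJ)/def2-SVP to PBE0-D3(BJ)/def2-SVP//B3LYP-D3(BJ)/def2-SVP the barrier, counted from the reactant at its lowest located minimum, rises by 3.1 kcal/mol; both barriers are in electronic energy in the gas phase. Reactant and product stand apart by a reaction energy that comes to -6.2 kcal/mol in electronic energy between the reactant and the product, each at its lowest located minimum at PBE0-D3(BJ)/def2-SVP//B3LYP-D3(BJ)/def2-SVP in the gas phase.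

The next name is M06-2X/6-311+G(d,p): what does it assign to the step? The computed answer is a barrier that comes to 21.4 kcal/mol in electronic energy above the reactant at its lowest located minimum at M06-2X/6-311+G(d,p)//B3LYP-D3(BJ)/def2-SVP in the gas phase. From B3LYP-D3(BJ)/def2-SVP to M06-2X/6-311+G(d,p)//B3LYP-D3(BJ)/def2-SVP the barrier, counted from the reactant at its lowest located minimum, rises by 6.8 kcal/mol; both barriers are in electronic energy in the gas phase. For the two ends the calculation has a reaction energy that comes to -7.7 kcal/mol in electronic energy between the reactant and the product, each at its lowest located minimum at M06-2X/6-311+G(d,p)//B3LYP-D3(BJ)/def2-SVP in the gas phase.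

Two levels remain, and they share one basis set. What does ωB97M-V/def2-TZVP give? The step carries a barrier that comes to 26.9 kcal/mol in electronic energy above the reactant at its lowest located minimum at ωB97M-V/def2-TZVP//B3LYP-D3(BJ)/def2-SVP in the gas phase. From B3LYP-D3(BJ)/def2-SVP to ωB97M-V/def2-TZVP//B3LYP-D3(BJ)/def2-SVP the barrier, counted from the reactant at its lowest located minimum, rises by 12.3 kcal/mol; both barriers are in electronic energy in the gas phase. Its two ends are separated by a reaction energy that comes to 2.3 kcal/mol in electronic energy between the reactant and the product, each at its lowest located minimum at ωB97M-V/def2-TZVP//B3LYP-D3(BJ)/def2-SVP in the gas phase.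

And the last of them, ωB97X-D/def2-TZVP? Here the saddle point receives a barrier that comes to 27.6 kcal/mol in electronic energy above the reactant at its lowest located minimum at ωB97X-D/def2-TZVP//B3LYP-D3(BJ)/def2-SVP in the gas phase. From B3LYP-D3(BJ)/def2-SVP to ωB97X-D/def2-TZVP//B3LYP-D3(BJ)/def2-SVP the barrier, counted from the reactant at its lowest located minimum, rises by 13.0 kcal/mol; both barriers are in electronic energy in the gas phase. Reactant and product stand apart by a reaction energy that comes to 3.5 kcal/mol in electronic energy between the reactant and the product, each at its lowest located minimum at ωB97X-D/def2-TZVP//B3LYP-D3(BJ)/def2-SVP in the gas phase.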